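Two bonds concern me in `CC(C)C1([S@H+:4][Si-:6](C)C)CC1>>CC(C)C1([S:4][SiH:6](C)C)CC1`: Si6-H4 forms and S4-H4 breaks. As drawn, from left to right, this step is a shift of a hydrogen from sulfur to silicon in the Lewis adduct of a silylene with a single thiol molecule, the second half of the insertion into the S-H bond, computed in the gas phase. I read the structure before touching any energy. I see a three-membered ring with an isopropyl group on one ring carbon. S4 is bonded to that same ring carbon, to H4 and to Si6. Si6 carries two methyl groups and a formal negative charge, while S4 carries a formal positive one. H4 moves from S4 to Si6. In the product, S4 is still bonded to Si6, Si6 holds the former H4 and both methyl groups, and the formal charges are gone.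

What stays open? How high is the climb for H4? Which number do I call the barrier? How far does that number move when the kind of energy changes, and how far when the level changes?

I fix my reference: unless something else is named, barriers are counted from the reactant at its lowest located minimum and given in electronic energy, in the gas phase, at ωB97M-V/def2-TZVP//B3LYP-D3(BJ)/def2-SVP. On that footing, the calculation gives a barrier of 15.7 kcal/mol at ωB97M-V/def2-TZVP//B3LYP-D3(BJ)/def2-SVP in the gas phase, in electronic energy, above the reactant at its lowest located minimum.

Now I go through the kinds of energy. Zero-point energy is the vibrational energy a molecule keeps even in its lowest vibrational state. Including it, I reach a barrier of 13.6 kcal/mol at ωB97M-V/def2-TZVP//B3LYP-D3(BJ)/def2-SVP in the gas phase, in electronic energy with zero-point energy, above the reactant at its lowest located minimum. Enthalpy is my next stop, with a barrier of 13.4 kcal/mol at ωB97M-V/def2-TZVP//B3LYP-D3(BJ)/def2-SVP in the gas phase, in enthalpy, above the reactant at its lowest located minimum. Then I commit to free energy and write down a barrier of 14.2 kcal/mol at ωB97M-V/def2-TZVP//B3LYP-D3(BJ)/def2-SVP in the gas phase, in free energy (harmonic, 1 atm), above the reactant at its lowest located minimum. I swap the treatment of the low modes and note a barrier of 13.9 kcal/mol at ωB97M-V/def2-TZVP//B3LYP-D3(BJ)/def2-SVP in the gas phase, in free energy (low modes after Grimme, 1 atm), above the reactant at its lowest located minimum. I change the standard state, and the harmonic value stands as a barrier of 14.2 kcal/mol at ωB97M-V/def2-TZVP//B3LYP-D3(BJ)/def2-SVP in the gas phase, in free energy (harmonic, 1 M), above the reactant at its lowest located minimum. Its partner with the other low-mode treatment stands as a barrier of 13.9 kcal/mol at ωB97M-V/def2-TZVP//B3LYP-D3(BJ)/def2-SVP in the gas phase, in free energy (low modes after Grimme, 1 M), above the reactant at its lowest located minimum.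

Next I keep the structures and change the level. On the geometries optimised at B3LYP-D3(BJ)/def2-SVP, the saddle point's and those of the minima on both sides, the barrier in electronic energy above the reactant at its lowest located minimum in the gas phase comes to 11.1 kcal/mol at B3LYP-D3(BJ)/def2-SVP, 11.9 kcal/mol at B3LYP-D3(BJ)/def2-TZVP, 15.5 kcal/mol at M06-2X/6-31G(d), 13.0 kcal/mol at ωB97X-D/6-311+G(d,p) and 15.7 kcal/mol at ωB97M-V/def2-TZVP. I take the geometry's own level as my reference and compare each of the others with it. For the first comparison, going from B3LYP-D3(BJ)/def2-SVP to B3LYP-D3(BJ)/def2-TZVP//B3LYP-D3(BJ)/def2-SVP, in electronic energy in the gas phase, moves the barrier, counted from the reactant at its lowest located minimum, by 0.8 kcal/mol: the two values count as about the same. In the second, going from B3LYP-D3(BJ)/def2-SVP to M06-2X/6-31G(d)//B3LYP-D3(BJ)/def2-SVP, in electronic energy in the gas phase, raises the barrier, counted from the reactant at its lowest located minimum, by 4.4 kcal/mol. In the third, going from B3LYP-D3(BJ)/def2-SVP to ωB97X-D/6-311+G(d,p)//B3LYP-D3(BJ)/def2-SVP, in electronic energy in the gas phase, raises the barrier, counted from the reactant at its lowest located minimum, by 1.9 kcal/mol.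

Now I look at where the step leads. The step has a -52.3 kcal/mol reaction energy at B3LYP-D3(BJ)/def2-SVP in the gas phase, in electronic energy, between the minima at the two ends of the path. It also has a -54.3 kcal/mol reaction energy at ωB97M-V/def2-TZVP//B3LYP-D3(BJ)/def2-SVP in the gas phase, in electronic energy, between the minima at the two ends of the path.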